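For the step `CN(C)C(=O)[CH:6]=[N+:2]=[N-:4].CC(=O)[C:1]#[CH:5]>>CC(=O)[C:1]1=[CH:5][N:4]=[N:2][C@@H:6]1C(=O)N(C)C`, which bonds are made and broken, and how does the step stand in its class?

C6-C1 and N4-C5 are the two bonds that have to be made. Of bonds to be broken the drawing has none: every bonded pair of atoms stays bonded. C6-N2 drops to a single bond, and C1-C5, triple on the left side, is double on the right side. The step drawn here, read from left to right, is a 1,3-dipolar cycloaddition of a diazo compound to an alkyne.

The left side holds two molecules. In the diazo compound, the chain runs from C6 through N2 to N4; N2 bears the formal positive charge and N4 the formal negative charge. C6 also bears one hydrogen and a dimethylamide group, attached through the amide carbonyl carbon. The alkyne is terminal: C5 bears one hydrogen, and C1 bears an acetyl group. The right side holds one neutral molecule with a ring of five atoms, running C1, C5, N4, N2, C6 and back to C1. N2-N4 is the second double bond of this ring. C6 is its saturated carbon, a stereocentre drawn with one defined configuration.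

Each reaction energy is taken between the separate, relaxed molecules of the two sides; the energies are electronic, in the gas phase; both levels are run on one set of geometries, from B3LYP-D3(BJ)/def2-SVP. This step's reaction energy is -49.2 kcal/mol at M06-2X/def2-TZVP and -54.1 kcal/mol at ωB97M-V/def2-TZVP: a shift of -4.9 kcal/mol. Within the class, over 479 counted steps, the median shift is -5.3 kcal/mol, with eight of ten between -6.2 kcal/mol and -4.4 kcal/mol; among those counted, this step lies inside that span. Given a further step of the class, take 5.3 kcal/mol off the value at M06-2X/def2-TZVP, and the result estimates that step's reaction energy at ωB97M-V/def2-TZVP; 0.9 kcal/mol is the margin, as far as that span reaches from the median; the margin tells how well the one level can stand in for the other in this class, not how accurate either is. Applied to this step, the rule turns -49.2 kcal/mol into -54.5 kcal/mol (less 5.3 kcal/mol), where ωB97M-V/def2-TZVP gives -54.1 kcal/mol; the two values lie 0.4 kcal/mol apart, inside the margin.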